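For the step `C/[CH:6]=[CH:5]\N.C=[C:4](C)[O:9]C>>C=[C:4](C)[CH:6](C)[CH:5](N)[O:9]C`, what separates its barrier in two kinds of calculation on one set of geometries, and what allowance does a next step of its class need? The steps of one class all share one pattern of changing bonds between the same elements; in this step a carbon-carbon bond forms, a carbon-oxygen bond forms, a carbon-oxygen bond breaks and a carbon-carbon double bond becomes a single bond; the members are steps that start from two molecules, taken from a public data set and computed anew. For the class it counts which bonds change and which of them share an atom, nothing else in the molecules; no member has more than 10 non-hydrogen atoms. C4-C6 and O9-C5 have to form, C4-O9 has to break, and C5-C6 drops to a single bond. The enamine `C/[CH:6]=[CH:5]\N` carries a double bond between C5, which bears the amino group and one hydrogen, and C6, which bears a methyl group and one hydrogen; as drawn, the methyl and amino groups stand cis across it. The enol ether `C=[C:4](C)[O:9]C` has C4 as its substituted alkene carbon: C4 bears a methylene end through a double bond, a methyl group and O9, and O9 carries a methyl group. At the saddle point the reacting atoms C4, C6, C5 and O9 form a ring of four atoms. The product `C=[C:4](C)[CH:6](C)[CH:5](N)[O:9]C` has C4-C6 and O9-C5 as its new bonds: C4 now bears C6 in place of O9, C6 bears a methyl group and one hydrogen between C4 and C5, and C5 bears the amino group, the methoxy group and one hydrogen. Gas phase, electronic energies, barriers from the separated molecules; the geometries come from B3LYP-D3(BJ)/def2-SVP. This step's barrier reads 59.7 kcal/mol at B3LYP/def2-SVP and 51.5 kcal/mol at B3LYP-D3(BJ)/def2-SVP, a move by -8.2 kcal/mol. The 179 steps of its class computed alike show -6.4 kcal/mol in the median for that change, eight of ten between -8.1 kcal/mol and -5.2 kcal/mol: this step lies under the lower end of that span. For a next step computed alike expect the barrier at B3LYP-D3(BJ)/def2-SVP within 1.7 kcal/mol of its barrier at B3LYP/def2-SVP plus the class's median: in the class itself that held for eight of ten or more of the steps. Left as it stands, this step's 59.7 kcal/mol at B3LYP/def2-SVP lies 8.2 kcal/mol from its barrier at B3LYP-D3(BJ)/def2-SVP; the sum with the median, 53.3 kcal/mol, is 1.8 kcal/mol off, outside the allowance. This step is itself among the 179 steps counted.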